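`C[C@@H]1[N:5]([CH3:1])[C@@H:4]1C`

A methyl group sits on the ring nitrogen N5, and a second methyl group sits on the neighbouring ring carbon C4, in the reaction as drawn: `C[C@@H]1[N:5]([CH3:1])[C@@H:4]1C>>C[C@@H]1[N+:5]([CH2-:1])=[C:4]1C.[H][H]`. A hydrogen-hydrogen bond forms, two carbon-hydrogen bonds break and a carbon-nitrogen single bond becomes a double bond: this pattern the step shares with the other members of its class, steps that start from one molecule, all from two public data sets, all recomputed alike. The sorting looks at the changing bonds and at which of them share an atom, at nothing beyond in the molecule; the members hold up to 7 non-hydrogen atoms.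

What is the starting molecule? The reactant `C[C@@H:4]1[C@H](C)[N:5]1[CH3:1]` is a three-membered ring of one nitrogen and two carbons, and each of the three ring atoms carries a methyl group. The methyl group on N5 has C1 as its carbon, and H1 is one of its three hydrogens. C4 bears H4 beside its methyl group. Its ring neighbours are N5 and the other ring carbon, which holds a hydrogen and a methyl group.

Which bonds change, and between which atoms? The C1-H1 bond breaks and the C4-H4 bond breaks, on two different carbons. H4 and H1 end up joined in the new H4-H1 bond. At the saddle point the reacting atoms H4, H1, C1, N5 and C4 form a ring of five atoms.

What is new in the products? Molecular hydrogen, `[H][H]`, is one of them. In the other, `[CH2-:1][N+:5]1=[C:4](C)[C@@H]1C`, the C4-N5 bond rises to a double bond inside the ring, N5 bears a formal positive charge, and the methylene end C1 bears a formal negative charge.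

Gas phase, electronic energies, barriers from the minimum at the reactant end of the path; the geometries come from B3LYP-D3(BJ)/def2-SVP. This step's barrier reads 80.8 kcal/mol at B3LYP-D3(BJ)/def2-SVP and 89.8 kcal/mol at ωB97M-V/def2-TZVP, a move by +9.0 kcal/mol. Over 49 steps of the class, computed alike, that change has a median of +8.4 kcal/mol; its middle eight tenths run from +6.3 kcal/mol to +10.4 kcal/mol: this step lies inside that span. For a next step of this class computed alike, add the class's median to its barrier at B3LYP-D3(BJ)/def2-SVP and allow 2.1 kcal/mol either way for the barrier at ωB97M-V/def2-TZVP: of the steps counted, eight of ten or more bear that out. Taken as it is, this step's barrier at B3LYP-D3(BJ)/def2-SVP misses the one at ωB97M-V/def2-TZVP by 9.0 kcal/mol; adding the median gives 89.2 kcal/mol and leaves 0.6 kcal/mol: within the allowance. The 49 steps counted include this step.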